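The bonds to look at in `COC(=O)CC[C:4](CCC(=O)OC)=[O+:7][O-:3]>>COC(=O)CC[C:4]1(CCC(=O)OC)[O:7][O:3]1` are C4-O3, which forms, and C4-O7, which drops to a single bond. No bond is drawn as breaking. As drawn, from left to right, this step is a closure of a carbonyl oxide to a dioxirane. C4 carries two identical side chains, each two methylene groups long and capped by a methyl ester, and neither chain changes in the drawing. On the left the two oxygens form a chain on C4, O7 with a formal plus charge and O3 with a formal minus charge. On the right both oxygens are bonded to C4 and the charges are gone. The product has a three-membered ring made of one carbon and two oxygens. Nothing leaves and nothing comes in, so one molecule simply rearranges.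

A chemist planning around this species wants one figure for the climb, and several figures can claim that title for the same saddle point. How high is the climb? How far does the figure move from one kind of energy to the next? How far does it move when the same geometries are read at other levels of theory?

First the reference figure: what follows is electronic energy at ωB97M-V/def2-TZVP on geometries from B3LYP-D3(BJ)/def2-SVP in the gas phase wherever nothing else is named, with each barrier counted from the reactant at its lowest located minimum. On that footing, the closure faces a barrier in electronic energy above the reactant at its lowest located minimum at ωB97M-V/def2-TZVP//B3LYP-D3(BJ)/def2-SVP in the gas phase that comes to 19.5 kcal/mol.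

Now walk from the bare electronic energy toward the figures a chemist tends to quote. With zero-point energy included, the closure shows a barrier in electronic energy with zero-point energy above the reactant at its lowest located minimum at ωB97M-V/def2-TZVP//B3LYP-D3(BJ)/def2-SVP in the gas phase that comes to 18.4 kcal/mol. Going from electronic energy to electronic energy with zero-point energy at B3LYP-D3(BJ)/def2-SVP in the gas phase lowers the barrier, counted from the reactant at its lowest located minimum, by 1.1 kcal/mol. Enthalpy is the next kind of energy, and the closure shows a barrier in enthalpy above the reactant at its lowest located minimum at ωB97M-V/def2-TZVP//B3LYP-D3(BJ)/def2-SVP in the gas phase that comes to 18.1 kcal/mol. Going from electronic energy to enthalpy at B3LYP-D3(BJ)/def2-SVP in the gas phase lowers the barrier, counted from the reactant at its lowest located minimum, by 1.4 kcal/mol. Free energy comes next, with a barrier in free energy (harmonic, 1 atm) above the reactant at its lowest located minimum at ωB97M-V/def2-TZVP//B3LYP-D3(BJ)/def2-SVP in the gas phase that comes to 18.7 kcal/mol. Going from electronic energy to free energy (harmonic, 1 atm) at B3LYP-D3(BJ)/def2-SVP in the gas phase moves the barrier, counted from the reactant at its lowest located minimum, by 0.8 kcal/mol, which counts as about the same.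

The treatment of low modes after Grimme gives each vibration an entropy between that of a harmonic oscillator and that of a free rotor, closer to the rotor the softer the vibration, and leaves zero-point energy and enthalpy harmonic. On that treatment the closure has a barrier in free energy (low modes after Grimme, 1 atm) above the reactant at its lowest located minimum at ωB97M-V/def2-TZVP//B3LYP-D3(BJ)/def2-SVP in the gas phase that comes to 18.6 kcal/mol. Going from electronic energy to free energy (low modes after Grimme, 1 atm) at B3LYP-D3(BJ)/def2-SVP in the gas phase moves the barrier, counted from the reactant at its lowest located minimum, by 0.9 kcal/mol, which counts as about the same. The standard state is the last switch: the harmonic route gives a barrier in free energy (harmonic, 1 M) above the reactant at its lowest located minimum at ωB97M-V/def2-TZVP//B3LYP-D3(BJ)/def2-SVP in the gas phase that comes to 18.7 kcal/mol. The route with the treated low modes gives a barrier in free energy (low modes after Grimme, 1 M) above the reactant at its lowest located minimum at ωB97M-V/def2-TZVP//B3LYP-D3(BJ)/def2-SVP in the gas phase that comes to 18.6 kcal/mol.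

Now the geometries stay as they are and only the level of theory changes. The barrier in electronic energy above the reactant at its lowest located minimum in the gas phase, always with the saddle point and the minima on both sides as optimised at B3LYP-D3(BJ)/def2-SVP, comes to 22.7 kcal/mol at B3LYP-D3(BJ)/def2-SVP, 21.7 kcal/mol at M06-2X/6-311+G(d,p), 21.7 kcal/mol at M06-2X/6-31G(d), 21.7 kcal/mol at M06-2X/def2-TZVP and 19.5 kcal/mol at ωB97M-V/def2-TZVP. Set against B3LYP-D3(BJ)/def2-SVP, M06-2X/6-311+G(d,p)//B3LYP-D3(BJ)/def2-SVP moves the barrier, counted from the reactant at its lowest located minimum, by 1.0 kcal/mol, which counts as about the same, both in electronic energy in the gas phase. Set against B3LYP-D3(BJ)/def2-SVP, M06-2X/def2-TZVP//B3LYP-D3(BJ)/def2-SVP moves the barrier, counted from the reactant at its lowest located minimum, by 1.0 kcal/mol, which counts as about the same, both in electronic energy in the gas phase.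

Once the ring is shut, where does the step end up? The closure has a reaction energy in electronic energy between the minima at the two ends of the path at B3LYP-D3(BJ)/def2-SVP in the gas phase that comes to -17.8 kcal/mol. The step has a reaction energy in electronic energy between the minima at the two ends of the path at ωB97M-V/def2-TZVP//B3LYP-D3(BJ)/def2-SVP in the gas phase that comes to -23.2 kcal/mol.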